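Which groups sit at the reacting atoms of `[CH:5]#[N+:2][CH2-:9].O=C(C1CC1)[CH:4]=[CH2:3]>>O=C(C1CC1)[C@@H:4]1[CH:5]=[N:2][CH2:9][CH2:3]1`? In the alkene, C4 bears one hydrogen and the carbonyl carbon of a ketone, and that carbonyl carbon also bears a cyclopropyl ring. C3 is a methylene end with two hydrogens. In the other molecule, C5 bears one hydrogen, N2 stands between C5 and C9, and C9 is a methylene end with two hydrogens.

As drawn, from left to right, this step is a 1,3-dipolar cycloaddition of a nitrile ylide to an alkene.

Where do the formal charges stand as drawn? The chain of three atoms has a triple bond from C5 to N2 and a single bond from N2 to C9. N2 carries the positive charge and C9 the negative one. The alkene carries no formal charge.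

Which bonds form, and between which atoms? Two bonds form. C5-C4 forms between the hydrogen-bearing end of the chain and the alkene carbon that holds the ketone group. C9-C3 forms between the two methylene ends. In the same step, C4-C3 drops to a single bond.

What is new in the product? A five-membered ring now runs through C4, C5, N2, C9 and C3, with a carbon-nitrogen double bond between C5 and N2. C4 bears one hydrogen and the ketone group, and it is drawn as a stereocentre with one configuration.

Is the cyclopropyl ketone touched? The carbonyl group and the three-membered ring are drawn alike on both sides.

Barriers from the complex of the two partners, in electronic energy, in the gas phase, on geometries optimised at B3LYP-D3(BJ)/def2-SVP. From the separated molecules this step's barrier at M06-2X/def2-TZVP reads 0.2 kcal/mol; they first bind to a complex 6.4 kcal/mol below them, and from that complex the barriers here are counted.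

Between M06-2X/def2-TZVP and ωB97M-V/def2-TZVP this step's barrier moves by -0.4 kcal/mol: from 6.6 kcal/mol to 6.2 kcal/mol. Over 193 steps of the class, computed alike, that change has a median of 0.0 kcal/mol; its middle eight tenths run from -0.3 kcal/mol to +0.5 kcal/mol: this step lies under the lower end of that span. Between M06-2X/def2-TZVP and ωB97M-V/def2-TZVP the class's median move is small, 0.0 kcal/mol: on a next step of this class computed alike it is the allowance that counts: 0.5 kcal/mol around the barrier at M06-2X/def2-TZVP with the median added, as in eight of ten or more of these steps. This step's own sum, 6.6 kcal/mol, misses its barrier at ωB97M-V/def2-TZVP by 0.4 kcal/mol: within the allowance; that allowance is the span's longer side: a step can lie beyond the nearer end of the span and within the allowance; without the median added the miss is 0.4 kcal/mol; this step is itself among the 193 steps counted.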